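Start with what the drawing alone tells. In `[O:6]=[CH2:8]` the carbonyl carbon C8 carries two hydrogens and is double-bonded to O6. In `C=[C:2](C)[O:4]N(C)C` the carbon C2 bears a methyl group and a terminal methylene group, and it is tied through O4 to a nitrogen with two methyl groups. The product `C=[C:2](C)[O:6][CH2:8][O:4]N(C)C` has the formaldehyde unit sitting between C2 and O4. To get there, C8-O4 forms and C2-O6 forms, while C2-O4 breaks; the C8-O6 double bond drops to a single bond. At the saddle point the reacting atoms C2, O4, C8 and O6 form a ring of four atoms.

What must be fixed before any energy is quoted? The convention: what follows is electronic energy at B3LYP-D3(BJ)/def2-SVP in the gas phase wherever nothing else is named, with each barrier counted from the separated molecules. The saddle point and the minima on both sides were optimised at B3LYP-D3(BJ)/def2-SVP; the other levels are single points on those structures.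

How much of a quoted barrier belongs to the chosen level? One part of the question concerns the dispersion term, and there the calculation finds that at B3LYP-D3(BJ)/def2-SVP, in electronic energy, the D3(BJ) dispersion term lowers the barrier, counted from the separated molecules, by 5.6 kcal/mol. The other part concerns the step to another level: going from B3LYP-D3(BJ)/def2-SVP to M06-2X/def2-TZVP//B3LYP-D3(BJ)/def2-SVP, in electronic energy in the gas phase, raises the barrier, counted from the separated molecules, by 2.1 kcal/mol.

And how high is the climb itself in each case? With the geometry's own level the four-atom saddle point has a barrier of 57.6 kcal/mol in electronic energy above the separated molecules at B3LYP-D3(BJ)/def2-SVP in the gas phase. With the dispersion term left out, the same step shows a barrier of 63.2 kcal/mol in electronic energy above the separated molecules at B3LYP/def2-SVP//B3LYP-D3(BJ)/def2-SVP in the gas phase. The remaining single point yields a barrier of 59.7 kcal/mol in electronic energy above the separated molecules at M06-2X/def2-TZVP//B3LYP-D3(BJ)/def2-SVP in the gas phase.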